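Bonds to account for in `Clc1ccccc1-c1cccc([C:5]2=[CH:9][C:3](=[O:6])[C:2](=[O:4])[O:7]2)c1>>Clc1ccccc1-c1cccc([C:5]([CH:9]=[C:3]=[O:6])=[O:7])c1.[C-:2]#[O+:4]`: O7-C2 breaks and C2-C3 breaks, so C2 leaves the ring carrying O4 and nothing else. Those are the two bonds that go, and no pair of atoms gets a bond it did not have. The rest is bookkeeping on the atoms that stay bonded.

Take the small fragment. C2-O4 is drawn as the double bond of a ring ester carbonyl, and it ends as the triple bond of carbon monoxide, `[C-]#[O+]`.

Now the large fragment. O7-C5 rises to a double bond: O7 is a ring oxygen with two single bonds in the reactant, and it ends as a ketone oxygen on C5. C9-C5 drops to a single bond. C3-C9 rises to a double bond. C3 therefore ends with double bonds on both sides, to C9 and to O6, and that cumulated unit is a ketene. So `[O:6]=[C:3]=[CH:9][C:5](=[O:7])c1cccc(-c2ccccc2Cl)c1` is an acylketene: C5 holds the aryl group and the ketone oxygen O7, and C9, still bearing its hydrogen, links that ketone carbon to the ketene carbon C3.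

Back to the reactant, `[O:6]=[C:3]1[CH:9]=[C:5](c2cccc(-c3ccccc3Cl)c2)[O:7][C:2]1=[O:4]`, to see what is being taken apart. It has a five-membered ring of C5, C9, C3, C2 and O7, with two carbonyl carbons side by side at C2 and C3. The aryl group on C5 is a phenyl ring with an ortho-chlorophenyl group meta to the point of attachment, and none of its bonds is on my list of changes. One molecule gives two, with no other partner involved.

So what does it cost to reach the saddle point between these structures?

Energies are electronic, at B3LYP-D3(BJ)/def2-SVP; the barrier is counted from the minimum at the reactant end of the path; each number in a solvent rests on single points at the gas-phase geometries and is set against the gas phase; 0.5 kcal/mol or less counts as about the same. The calculation finds a barrier of 28.2 kcal/mol in the gas phase. For acetonitrile, the conductor-like model raises the barrier by 3.5 kcal/mol; SMD raises it by 4.7 kcal/mol. For toluene, the conductor-like model raises the barrier by 1.9 kcal/mol; SMD raises it by 3.0 kcal/mol. Of the two solvents in the conductor-like model, acetonitrile gives the higher barrier, by 1.6 kcal/mol. By charge is meant the IAO charge. The labelled atoms are, as drawn, the ring atoms C2, C3, C5, C9 and O7 plus the carbonyl oxygens O4 on C2 and O6 on C3; at them O7-C2 and C2-C3 break, O7-C5 and C3-C9 rise to double bonds, C9-C5 drops to a single bond and C2-O4 rises to a triple bond. Signs aside, the labelled atoms bear about as much charge at the transition state as at the reactant end of the path. In every 100 steps computed alike whose labelled atoms bear about as much charge, signs aside, at the transition state, acetonitrile in the conductor-like model lowers the barrier in 46, raises it in 18 and leaves it about the same in 36: this step belongs to the 18 with the higher barrier; in SMD acetonitrile raises this step's barrier.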